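The methyl member is `CC(=O)/[CH:4]=[N+:1](\C)[CH2-:8].C[CH:6]=[CH2:3]>>CC(=O)[C@H:4]1[N:1](C)[CH2:8][CH2:3][C@H:6]1C`, and the cyanomethyl member is `C/[N+:1]([CH2-:8])=[CH:4]\[C:7](C)=O.N#CC[CH:6]=[CH2:3]>>C[N:1]1[CH2:8][CH2:3][C@H:6](CC#N)[C@@H:4]1[C:7](C)=O`.

The two reactions shown share their class: either one, taken from left to right as drawn, is a 1,3-dipolar cycloaddition of an azomethine ylide to an alkene.

The single change between the two is the group on C6: a methyl group in the methyl member, a cyanomethyl group in the cyanomethyl member. On the left-hand side of both stands the same azomethine ylide: N1 carries a methyl group, a double bond to C4 and a single bond to the methylene end C8, with the positive formal charge on N1 and the negative one on C8, and C4 carries an acetyl group. Beside it stands the alkene, its double bond running between C6 and the terminal carbon C3. The right-hand side of each member is one molecule, a pyrrolidine: a saturated five-membered ring with one nitrogen. Two new bonds close that ring: C4-C6 forms and C8-C3 forms. C6-C3 drops to a single bond. The double bond at N1 is gone, and the two formal charges with it. The changed group sits directly on C6 on both sides: on an alkene carbon on the left, on a ring carbon bonded to C4 and C3 on the right. Within the cyanomethyl group a methylene carbon is bonded to C6, and the cyano group stands on that methylene carbon, one carbon away from C6.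

Both reaction energies are defined alike: the difference between the separate, relaxed molecules of the two sides, with the left-hand side subtracted; neither the kind of energy nor the medium changes: each number is an electronic reaction energy in the gas phase; the four numbers rest on the structures optimised at B3LYP-D3(BJ)/def2-SVP; two reaction energies within 1.0 kcal/mol of each other are too close to call; otherwise the more negative one is named as the lower.

At B3LYP-D3(BJ)/def2-SVP, -53.4 kcal/mol is computed as the reaction energy of the methyl member, -54.7 kcal/mol as that of the cyanomethyl member; the two differ by 1.3 kcal/mol, with the cyanomethyl member the lower.

At ωB97M-V/def2-TZVP the methyl member shows a reaction energy of -60.0 kcal/mol, the cyanomethyl member one of -61.1 kcal/mol, so that the cyanomethyl member lies 1.1 kcal/mol lower.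

The difference, the cyanomethyl member's reaction energy less the methyl member's, is itself a reaction energy: that of a formal exchange, the cyanomethyl member's reaction run forwards and the methyl member's run backwards.

The methyl member's reaction energy shifts by -6.6 kcal/mol between B3LYP-D3(BJ)/def2-SVP and ωB97M-V/def2-TZVP; the cyanomethyl member's shifts by -6.4 kcal/mol; with its sign, the difference is -1.3 kcal/mol before and -1.1 kcal/mol after the change, 0.2 kcal/mol apart.

For 603 counted pairs from 487 reactions of the class, this change of level shifts a reaction energy by 6.5 kcal/mol and the difference within a pair by 0.8 kcal/mol, median sizes; in eight pairs out of ten the difference changes by at most 1.4 kcal/mol; a lower member is named at B3LYP-D3(BJ)/def2-SVP in 488 pairs; at ωB97M-V/def2-TZVP that member stays lower in 442, gives way in 2, and the call is too close in 44; the pairs counted for the class include this pair.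

Looking ahead to the next pair of this class, the difference at B3LYP-D3(BJ)/def2-SVP serves as the estimate at ωB97M-V/def2-TZVP, to within 1.4 kcal/mol eight times out of ten; in 442 of the 488 ranked pairs the lower member stays the same; single reaction energies are shifted at least twice as much, 6.5 kcal/mol against 0.8 kcal/mol in the median; the counts compare one setting with the other and give no verdict on either level.

This pair: a change of 0.2 kcal/mol in the difference, within the 1.4 kcal/mol that covers eight pairs in ten; and the cyanomethyl member keeps the lower reaction energy from B3LYP-D3(BJ)/def2-SVP to ωB97M-V/def2-TZVP.

How often such an estimate holds was counted on some computed cases of the class; for further cases it may hold less often.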